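How high is the barrier for `C/[CH:6]=[CH:7]/[CH:8]=[CH2:4].O=C1OCC[C:1]1=[CH2:5]>>C[C@@H:6]1[CH:7]=[CH:8][CH2:4][C@:1]2(CCOC2=O)[CH2:5]1`, and what does the transition state look like?

The forecaster thought the carbonyl next to C1 would activate the double bond between C1 and C5. Keep that thought in mind while we read what the drawing itself tells us. The step drawn here, read from left to right, is a Diels-Alder reaction. Partner A is `[CH2:4]=[CH:8]/[CH:7]=[CH:6]/C`, which bears C4, C6, C7 and C8, and partner B is `[CH2:5]=[C:1]1CCOC1=O`, which bears C1 and C5. C1 carries the ring with the carbonyl group, and C5 is its methylene end. C6 carries the methyl group, and C4 is the methylene end of the four-carbon chain. Two bonds form, C4-C1 and C6-C5. C8-C7 rises to a double bond, and C4-C8, C7-C6 and C1-C5 each drop to a single bond.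

Now follow the reasoning with no numbers at hand. The forecaster reasoned, probably mistakenly, that the methyl group on C6 would raise electron density at that end (such a group usually enriches the far end of the diene, C4). It expected C5 to be the more electron-poor end of the double bond. The forecaster judged that pairing sensible but mildly disfavored, and it judged the dienophile moderately activated. The forecaster reasoned its way from those two judgments to a barrier of its own. The forecaster expected C6-C5 to carry the main charge-transfer interaction. It expected that bond to join an open methylene end to a secondary carbon and to be the shorter of the two. The forecaster reasoned that C4-C1 would build a quaternary center next to the carbonyl. It reasoned that the ring substituents on C1 would push the diene away, so that this distance should stay considerably longer. The forecaster argued that both partial bonds would remain well beyond a full bond. It concluded that the transition state would be an early one, with the diene still close to planar.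

Now to the calculation. The transition state it locates is exo, and the reacting atoms form a ring of six atoms. Take the two new bonds one at a time. The optimised saddle point has a C4-C1 distance of 2.42 Å at the transition state. The forecast of 2.45 Å for C4-C1 was 0.03 Å too long, which counts as a hit. The second new bond comes with a C6-C5 distance of 2.12 Å. For that bond, the forecast of 2.15 Å for C6-C5 was 0.03 Å too long, which counts as a hit. The path ends with a C4-C1 distance of 1.56 Å at the product end of the path and a C6-C5 distance of 1.55 Å.

Bond orders are Wiberg bond orders in the IAO basis and charges are IAO charges, at B3LYP-D3(BJ)/def2-SVP. With that settled, how far have the bonds come? At the saddle point the forming bonds carry a bond order of 0.27 for C4-C1 at the transition state and a bond order of 0.43 for C6-C5. The four-carbon chain of partner A has a bond order of 1.38 for C8-C7, a bond order of 1.55 for C4-C8 and a bond order of 1.43 for C7-C6. In partner B, the old double bond shows a bond order of 1.45 for C1-C5. C4-C1 has covered 28% of the way to its product bond order, and C6-C5 has covered 43% of the way to its product bond order. On average the two forming bonds stand at 35% of their change in bond order. The blind forecast that the transition state would be early holds: the transition state is early. The path has a single stage.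

Which way does charge travel between the partners? Partner A has given up 0.09 e of charge at the transition state, and partner B has taken up 0.09 e of charge at the transition state. Turn next to the separate partners and their frontier orbitals. The gap from the HOMO of partner A to the LUMO of partner B at B3LYP-D3(BJ)/def2-SVP, 4.7 eV, is smaller than the gap from the HOMO of partner B to the LUMO of partner A at B3LYP-D3(BJ)/def2-SVP, 6.7 eV.

Now the energies. Unless something else is named, barriers are counted from the separated molecules and given in enthalpy, in the gas phase, at ωB97M-V/def2-TZVP//B3LYP-D3(BJ)/def2-SVP. Begin with the whole step, which carries a -41.2 kcal/mol reaction energy at ωB97M-V/def2-TZVP//B3LYP-D3(BJ)/def2-SVP in the gas phase, in enthalpy, between the separate, relaxed molecules of the two sides. Next, take the saddle point apart into distortion and interaction. The 19.6 kcal/mol of electronic energy to distort partner A, the 10.7 kcal/mol of electronic energy to distort partner B and the electronic interaction energy of -19.1 kcal/mol between them add up to the barrier of 11.2 kcal/mol in electronic energy above the separated molecules at B3LYP-D3(BJ)/def2-SVP in the gas phase.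

So to the height you asked about. One set of structures, the saddle point and the minima on both sides as optimised at B3LYP-D3(BJ)/def2-SVP, gives a barrier in enthalpy above the separated molecules in the gas phase of 12.2 kcal/mol at B3LYP-D3(BJ)/def2-SVP, 15.5 kcal/mol at M06-2X/6-311+G(d,p), 13.0 kcal/mol at PBE0-D3(BJ)/def2-TZVP, 19.5 kcal/mol at ωB97X-D/def2-TZVP and 18.4 kcal/mol at ωB97M-V/def2-TZVP. The blind forecast of 21.0 kcal/mol for the barrier in enthalpy above the separated molecules at ωB97M-V/def2-TZVP//B3LYP-D3(BJ)/def2-SVP in the gas phase was 2.6 kcal/mol too high.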